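A first look takes in only this pair of structures: `CC(C)(C)/[N:9]=[C:2](C)/[CH:6]=[C:4](/C)[CH3:1]>>CC(C)(C)[NH:9]/[C:2](C)=[CH:6]\[C:4](C)=[CH2:1]`. The forecaster reasoned that the carbon skeleton would stay where it is and that only the double bonds would shift by one position as the hydrogen changed ends.

The drawing supports a closer reading. H1 sits on C1, a methyl carbon attached to C4, and C4 also carries a second methyl group. C4 is double-bonded to C6, C6 is joined to C2, which bears a methyl group of its own, and C2 is double-bonded to N9, which carries the tert-butyl group. In the product the former H1 stands on N9 and C1 is a methylene end. Of the bonds to hydrogen, H1-C1 breaks and H1-N9 forms. C1-C4 and C6-C2 rise to double bonds, and C4-C6 and C2-N9 drop to single bonds. The step drawn here, read from left to right, is a [1,5] sigmatropic shift of hydrogen from a methyl group, cis to the imine carbon and facing the lone pair of nitrogen, to the nitrogen of a 1-azadiene, giving a dienamine.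

The forecaster reasoned that the chain would have to fold into a roughly planar cyclic arrangement and that this would sacrifice conjugation. It thought that the transfer between two atoms not yet bonded through the hydrogen would add to the cost. It expected the tert-butyl group on N9 to add cost in the folded arrangement. It argued that the methyl groups on C2 and C4 should help hold the arrangement needed. The forecaster reasoned that a nitrogen terminus should make the barrier somewhat smaller than in the all-carbon case because the lone pair and the stronger nitrogen-hydrogen bond should make that end more willing. It also reasoned that the hydrogen should stand close to midway between the two termini. The forecaster concluded that the transition state would be central. It guessed a figure for the barrier and one for each of the two bonds to hydrogen.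

The energies come first. Unless the sentence names something else, read every energy as electronic energy at ωB97M-V/def2-TZVP on geometries from B3LYP-D3(BJ)/def2-SVP in the gas phase and every barrier as measured from the minimum at the reactant end of the path. The path runs in one stage. Across the whole step the calculation has a 0.8 kcal/mol reaction energy between the minima at the two ends of the path, in electronic energy at ωB97M-V/def2-TZVP//B3LYP-D3(BJ)/def2-SVP in the gas phase. For the passage of H1 from C1 to N9, the computed profile has a 27.1 kcal/mol barrier above the minimum at the reactant end of the path, in electronic energy at ωB97M-V/def2-TZVP//B3LYP-D3(BJ)/def2-SVP in the gas phase. The blind forecast of 33.0 kcal/mol for the barrier in electronic energy above the minimum at the reactant end of the path at ωB97M-V/def2-TZVP//B3LYP-D3(BJ)/def2-SVP in the gas phase came out 5.9 kcal/mol too high.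

The geometry of the shift is the next question. The bond that breaks begins with H1-C1 at 1.10 Å at the reactant end of the path. Then the optimised saddle structure shows H1-C1 at 1.39 Å at the transition state. The forecast of 1.42 Å for H1-C1 came out 0.03 Å too long, which counts as a hit. On the nitrogen side, the same structure has H1-N9 at 1.32 Å. The forecast of 1.31 Å for H1-N9 came out 0.01 Å too short, which counts as a hit. The path ends with H1-N9 at 1.02 Å at the product end of the path.

Lengths alone leave the electronic side of the shift open. The charges are IAO charges and the bond orders are of Wiberg's kind, in the IAO basis, at B3LYP-D3(BJ)/def2-SVP. The two bonds to hydrogen stand with H1-C1 with a bond order of 0.45 at the transition state and H1-N9 with a bond order of 0.44. Along the chain, the calculation has C1-C4 with a bond order of 1.30 and C6-C2 with a bond order of 1.29. The other two bonds of the chain appear with C4-C6 with a bond order of 1.48 and C2-N9 with a bond order of 1.53.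

The charges follow the same atoms. The migrating atom has 0.15 e on H1 at the reactant end of the path and then 0.21 e on H1 at the transition state. The carbon end of the shift has -0.39 e on C1 at the reactant end of the path and then -0.48 e on C1 at the transition state. The nitrogen end has -0.32 e on N9 at the reactant end of the path and then -0.29 e on N9 at the transition state.

How far the transfer has come remains to be asked. H1-C1 has made 53% of its change in bond order, and H1-N9 has made 50% of its change in bond order. The two forming and breaking bonds have made 51% of their change in bond order on average. At the transition state, H1-C1 and H1-N9 are about equally far along. The blind forecast that the transition state would be central holds: the saddle point is central.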